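I start with the drawing. The reactant is `[CH2:6]=[CH:2]/[CH:7]=[CH:4]\[CH2:9]C(C)(C)C`. C9 is a saturated carbon. It bears a tert-butyl group, the hydrogen H9 and the diene carbon C4. The diene runs from C4 through C7 and C2 to C6, and C6 is a bare methylene end. The product is `[CH3:6]/[CH:2]=[CH:7]\[CH:4]=[CH:9]\C(C)(C)C`. H9-C9 breaks and H9-C6 forms. C9-C4 rises to a double bond, and C7-C2 rises to a double bond. C4-C7 drops to a single bond, and C2-C6 drops to a single bond. I commit to that: one hydrogen moves from one end of the chain to the other.

How high is the climb? The forecaster reasoned that a strong bond to hydrogen would be stretched while the new one is only partly made. It also reasoned that the chain would have to bring C6 close to H9. The forecaster thought the tert-butyl group would change the barrier neither way by much.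

What of the reaction energy? The forecaster argued that the product should lie below the reactant, since both diene ends would then carry carbon substituents. It expected the trans geometry beside the tert-butyl group to help and the cis methyl end to cost something.

Now I need a convention: unless something else is named, an energy here is an electronic energy at ωB97M-V/def2-TZVP on geometries from B3LYP-D3(BJ)/def2-SVP in the gas phase, and a barrier is counted from the reactant at its lowest located minimum. For this saddle point the calculation finds a 38.8 kcal/mol barrier in electronic energy above the reactant at its lowest located minimum at ωB97M-V/def2-TZVP//B3LYP-D3(BJ)/def2-SVP in the gas phase. On the climb, the blind forecast of 36.0 kcal/mol for the barrier in electronic energy above the reactant at its lowest located minimum at ωB97M-V/def2-TZVP//B3LYP-D3(BJ)/def2-SVP in the gas phase was 2.8 kcal/mol too low. The blind forecast of -4.0 kcal/mol for the reaction energy in electronic energy between the separate, relaxed molecules of the two sides at ωB97M-V/def2-TZVP//B3LYP-D3(BJ)/def2-SVP in the gas phase was 2.1 kcal/mol too low.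

I go on through the kinds of energy. With the vibrations at rest, going from electronic energy to electronic energy with zero-point energy at B3LYP-D3(BJ)/def2-SVP in the gas phase lowers the barrier, counted from the reactant at its lowest located minimum, by 3.1 kcal/mol. Next, going from electronic energy to enthalpy at B3LYP-D3(BJ)/def2-SVP in the gas phase lowers the barrier, counted from the reactant at its lowest located minimum, by 3.7 kcal/mol. The harmonic treatment yields a 36.6 kcal/mol barrier in free energy (harmonic, 1 atm) above the reactant at its lowest located minimum at ωB97M-V/def2-TZVP//B3LYP-D3(BJ)/def2-SVP in the gas phase. For the soft vibrations, going from electronic energy to free energy (low modes after Grimme, 1 atm) at B3LYP-D3(BJ)/def2-SVP in the gas phase lowers the barrier, counted from the reactant at its lowest located minimum, by 2.5 kcal/mol. One term remains. The standard state of a free energy for dissolved species is a fixed reference concentration of one mole per litre for each species, in place of a reference pressure. With both choices made I arrive at a 36.3 kcal/mol barrier in free energy (low modes after Grimme, 1 M) above the reactant at its lowest located minimum at ωB97M-V/def2-TZVP//B3LYP-D3(BJ)/def2-SVP in the gas phase.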